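`O=c1o[cH:3][cH:8][cH:9][cH:4]1.[CH:1]#[CH:2]>>O=C1O[C@H:3]2[CH:8]=[CH:9][C@@H:4]1[CH:1]=[CH:2]2`

`O=c1o[cH:3][cH:8][cH:9][cH:4]1.O=[N+]([O-])c1ccc([C:2]#[CH:1])cc1>>O=C1O[C@@H:3]2[CH:8]=[CH:9][C@H:4]1[CH:1]=[C:2]2c1ccc([N+](=O)[O-])cc1`

One class holds both reactions shown: taken from left to right as drawn, either one is a Diels-Alder reaction of a 2-pyrone with an alkyne.

Both the hydrogen member and the 4-nitrophenyl member start from the same pyrone, a six-membered ring made of a ring oxygen, a carbonyl carbon and the four carbons C3, C8, C9 and C4, with C3 bonded to the ring oxygen and C4 to the carbonyl carbon. Its partner on the left-hand side is an alkyne, with C1 and C2 joined by the triple bond. The right-hand side of each reaction holds one bicyclic adduct, and the bond changes are shared. Two new bonds, C4-C1 and C3-C2, join the alkyne to the pyrone. C9-C8 rises to a double bond. C4-C9 and C8-C3 drop to single bonds. C1-C2, a triple bond on the left, is a double bond on the right. No pair of atoms bonded on the left is unbonded on the right. C3 and C4 stand as bridgeheads in the adduct, linked three ways: through C8 and C9, through C2 and C1, and through the ring oxygen and the carbonyl carbon.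

The one changed group sits on C2, an atom that gains a new bond. In the hydrogen member C2 carries a hydrogen; in the 4-nitrophenyl member it carries the 4-nitrophenyl group. On the left that group stands on an alkyne carbon, and on the right on a double-bond carbon joined to C3. Its nitro group lies further off, across the benzene ring from C2.

Right-hand side less left-hand side, taken between the separate, relaxed molecules of the two sides: that is either member's reaction energy; in the solvent model no structure is relaxed again: reactants and products stand as optimised in the gas phase; reaction energies are ranked with their signs, the more negative being the lower, and not ranked at 1.0 kcal/mol or less apart; the level B3LYP-D3(BJ)/def2-SVP and electronic energy are common to the four reaction energies.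

For the reaction energy in the gas phase the calculation returns -37.4 kcal/mol for the hydrogen member and -36.2 kcal/mol for the 4-nitrophenyl member; the difference comes to 1.2 kcal/mol, and the lower value belongs to the hydrogen member.

In a conductor-like polarizable continuum model of toluene the hydrogen member shows a reaction energy of -36.2 kcal/mol, the 4-nitrophenyl member one of -35.7 kcal/mol; neither is named as the lower, since 0.5 kcal/mol is too close to call.

The difference, the 4-nitrophenyl member's reaction energy less the hydrogen member's, is itself a reaction energy: that of a formal exchange, the 4-nitrophenyl member's reaction run forwards and the hydrogen member's run backwards.

As the medium changes, the hydrogen member's reaction energy shifts by +1.2 kcal/mol, the 4-nitrophenyl member's by +0.5 kcal/mol: the difference goes from +1.2 kcal/mol to +0.5 kcal/mol, a change of 0.7 kcal/mol.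

The count for this class covers 533 pairs built from 315 reactions: a pair's difference changes by a median of 0.3 kcal/mol, against 1.1 kcal/mol for a reaction energy alone, both as sizes; in eight pairs out of ten the change is 0.5 kcal/mol or less; ranking is possible in the gas phase for 414 pairs: in the conductor-like model of toluene the ranking comes out the same in 395, opposite in none, too close to call in 19; this pair was itself counted.

In the case of one more pair from this class, no correction is applied: the difference in the gas phase is taken over in the conductor-like model of toluene, and eight times out of ten that misses by 0.5 kcal/mol or less; the lower member stays the lower in 395 of 414 pairs that can be ranked; single reaction energies are shifted at least twice as much, 1.1 kcal/mol against 0.3 kcal/mol in the median; agreement between the two settings is counted; the accuracy of the continuum model is a separate matter.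

The rule, applied to this pair, misses by 0.7 kcal/mol, outside the 0.5 kcal/mol allowed; and a ranking is possible in the gas phase (the hydrogen member lower) but not in the conductor-like model of toluene.

How often such an estimate holds was counted on some computed cases of the class; for further cases it may hold less often.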